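Let us put on the board what the forecaster could see, and what not. It could see the two drawn structures, the list of changing bonds, and the method; it saw no number of the calculation. The reactant is `[H]/N=C\[N:9]=[C:8](/[C:4](=C)O)[NH2:1]` and the product is `[H]/N=C\[N:9]([C:4](=C)O)[C-:8]=[NH2+:1]`.

We read the drawings ourselves. In the reactant C8 carries three neighbours: the amino nitrogen N1, the nitrogen N9 through a drawn double bond, and the carbon C4, which bears a hydroxyl group and a methylene end. In the product C4 sits on N9, and C8 has only N1 and N9 as neighbours, drawn with a formal negative charge on C8 and a formal positive charge on N1. Between the two pictures C4-N9 forms and C8-C4 breaks. The three atoms C4, C8 and N9 make up the ring of the transition state.

Now the forecast. The forecaster pictured the product carbon C8 as a carbene-like centre supported by donation from N1. It reasoned that turning a conjugated amidine into such a species should cost a great deal of energy. The forecaster concluded that the transition state would therefore look like the product, that is, late. On the barrier, the forecaster argued that the vinyl carbon could bridge with its pi system, and that this should ease the shift compared with a saturated group. It reasoned that the amino group would help as the bond to C4 loosened. The forecaster thought N9 would be a reluctant receiver of the migrating group. From all this a high barrier was expected. For the geometry, the forecaster expected a strongly stretched breaking bond, and it expected the forming bond to be somewhat the shorter of the two.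

Then we turn to the calculation, geometry before energy. The saddle point shows 1.62 Å for C4-N9 and 1.71 Å for C8-C4 at the transition state. For the electronic side of the same picture we need a convention: bond orders are Wiberg bond orders in the IAO basis and charges are IAO charges, at B3LYP-D3(BJ)/def2-SVP on the data set's geometries. The calculation gives C4-N9 with a bond order of 0.64 at the transition state and C8-C4 with a bond order of 0.60. The two bonds from C8 to nitrogen come out as C8-N1 with a bond order of 1.37 and C8-N9 with a bond order of 1.36. On how far each of the migrating carbon's bonds has come: C4-N9 has made 65% of its change in bond order, and C8-C4 has made 36% of its change in bond order. C4-N9 is further along than C8-C4 at the transition state. As a single figure for the pair, on average the two forming and breaking bonds stand at 51% of their change in bond order at the transition state. The charges on the three ring atoms are also worth writing down: the calculation gives C4 with a charge of 0.31 e, C8 with a charge of 0.07 e and N9 with a charge of -0.21 e.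

How high is all this? A word on conventions: unless something else is named, an energy here is an electronic energy at B3LYP-D3/TZVP in the gas phase, and a barrier is counted from the reactant as the data set optimised it on its own. The saddle point and the energies, at B3LYP-D3/TZVP, come from the RGD1 data set, which assigned the saddle point to this reaction with a trained classifier and reports no path followed from it at a DFT level; ours, on the data set's geometries, are the bond orders and charges, at B3LYP-D3(BJ)/def2-SVP. The calculation gives a barrier in electronic energy at B3LYP-D3/TZVP in the gas phase (above the reactant as the data set optimised it on its own) that comes to 83.6 kcal/mol. For the two sides set against each other it gives a reaction energy in electronic energy at B3LYP-D3/TZVP in the gas phase (between the molecules of the two sides, each as the data set optimised it on its own) that comes to 27.3 kcal/mol. For the way back it gives a reverse barrier of 56.3 kcal/mol in electronic energy at B3LYP-D3/TZVP in the gas phase (above the product as the data set optimised it on its own).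

Now we go down the board item by item. On the forming bond: the blind forecast of 1.88 Å for C4-N9 at the transition state came out 0.26 Å too long. On the breaking bond: the forecast of 1.98 Å for C8-C4 came out 0.27 Å too long. On the position of the saddle point: the blind forecast that the transition state would be late does not hold: the transition state is central. On the height: the blind forecast of 62.0 kcal/mol for the barrier in electronic energy at B3LYP-D3/TZVP in the gas phase (above the reactant as the data set optimised it on its own) came out 21.6 kcal/mol too low.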